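Which groups sit on or next to the reacting atoms of `C[C:1](/[CH:3]=[C:4](/C(=O)C(F)(F)F)[CH:7]=[CH2:5])=[C:2]=O>>C[C:1]1=[CH:3][C:4](C(=O)C(F)(F)F)=[CH:7][CH2:5][C:2]1=O`?

As drawn, from left to right, this step is a six-electron ring closure of a dienylketene to a cyclohexa-2,4-dienone.

On the reactant side, `[CH2:5]=[CH:7]/[C:4](=[CH:3]\[C:1](C)=[C:2]=O)C(=O)C(F)(F)F` is an open chain, and the two reacting atoms are its ends. One end is C2, the central carbon of the ketene unit. The other is C5, the terminal methylene of the vinyl group. C1, the atom next to C2, carries a methyl group. C7 is the atom next to C5, and one atom beyond it, on C4, stands the trifluoroacetyl group.

What is the molecule on the other side? The product `C[C:1]1=[CH:3][C:4](C(=O)C(F)(F)F)=[CH:7][CH2:5][C:2]1=O` is a cyclic ketone. C2 is its ring carbonyl carbon, and C5 is a ring methylene. The trifluoroacetyl group stands outside the ring.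

Which bond is new on the product side? C2-C5 forms, and this new bond closes the ring. It is the one bond drawn as new, and no bond breaks outright.

What is gone, then? The reactant has three carbon-carbon double bonds in a row, and the product has them as single bonds. C2-C1 drops to a single bond. C3-C4 drops to a single bond. C7-C5 drops to a single bond.

Where do the double bonds of the ring lie? C1-C3 rises to a double bond. C4-C7 rises to a double bond.

Both reaction energies are differences between the minima at the two ends of the path, product side less reactant side; throughout this class one molecule becomes another; the geometries, the harmonic frequencies and the energies all come from one level, B3LYP-D3(BJ)/def2-SVP in the gas phase; 298.15 K, every species an ideal gas at 1 atm.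

A correction of +2.3 kcal/mol leads from this step's reaction energy of -31.3 kcal/mol in electronic energy to -29.0 kcal/mol in free energy.

The entropy term alone comes to +1.5 kcal/mol: as many molecules leave as entered, and what changes is mostly vibration; zero-point energy and thermal enthalpy make up the other +0.8 kcal/mol of the correction.

Leaving the class aside and counting all 550 computed steps in which one molecule becomes another, none larger than 23 non-hydrogen atoms, the corrections centre on a median of +0.7 kcal/mol, with four in five between -1.8 kcal/mol and +3.6 kcal/mol; without a class to go by, the estimate is the electronic reaction energy plus 0.7 kcal/mol, give or take 2.9 kcal/mol.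

In this one class 67 steps are counted: median correction +2.8 kcal/mol, four fifths of them between +2.4 kcal/mol and +3.3 kcal/mol; this step's own correction lies under that range.

With the class known, add 2.8 kcal/mol to a further step's electronic reaction energy to get the one in free energy, with a margin of 0.5 kcal/mol, that range's farthest reach from its median; the margins told here describe the correction's spread, not the reaction energy's accuracy.

This step by the coarser rule: -30.6 kcal/mol, against -29.0 kcal/mol from the calculation, a gap of 1.6 kcal/mol, inside that rule's margin of 2.9 kcal/mol.

With the class's median instead, -31.3 kcal/mol plus 2.8 kcal/mol makes -28.5 kcal/mol, 0.5 kcal/mol away from the computed -29.0 kcal/mol, inside the class's margin of 0.5 kcal/mol; of the two the class's rule lands nearer; since the class's margin is the longer side of the class's range, a step beyond the end nearer the median can still lie inside that margin.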